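What is actually on the page, before any number is allowed in? The step to examine is `Br/[CH:9]=[CH:1]/[CH:2]=[CH2:3].COC(=O)[C:4](CO)=[CH2:5]>>COC(=O)[C@@:4]1(CO)[CH2:3][CH:2]=[CH:1][C@@H:9](Br)[CH2:5]1`. In the first molecule, C9 carries the bromine and stands at one end of the carbon chain C9, C1, C2, C3, while C3 at the other end is a methylene end. In the second molecule, C4 carries both the methoxycarbonyl group and the hydroxymethyl group, and its neighbour C5 is a methylene end.

Which bonds have to change? C3-C4 forms and C9-C5 forms, so a six-membered ring closes, with the bromine on C9 and both groups on C4. C4-C5 drops to a single bond, and so do C1-C9 and C3-C2, while C2-C1 rises to a double bond. The step drawn here, read from left to right, is a Diels-Alder reaction.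

Where do the structures behind any number come from? The saddle point and the minima on both sides were optimised at B3LYP-D3(BJ)/def2-SVP in gas phase, and every other level named here is a single point on those geometries. At that saddle point the reacting atoms form a ring of six atoms, and the shape is endo, with methoxycarbonyl as the reference group.

Three things have to be known now. How high is the barrier at the geometry's own level? What does the step release or cost overall? And how much does each answer depend on the level chosen?

Energies are given in electronic energy at B3LYP-D3(BJ)/def2-SVP in the gas phase, unless something else is named, and a barrier is counted from the separated molecules. The calculation gives a barrier of 10.3 kcal/mol in electronic energy above the separated molecules at B3LYP-D3(BJ)/def2-SVP in the gas phase. For the whole step, the two ends stand apart by a reaction energy in electronic energy between the separate, relaxed molecules of the two sides at B3LYP-D3(BJ)/def2-SVP in the gas phase that comes to -49.6 kcal/mol.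

A sceptic asks at once what another level says about this one saddle point. Take M06-2X/def2-TZVP next: what barrier comes from it? Its single point shows a barrier of 17.9 kcal/mol in electronic energy above the separated molecules at M06-2X/def2-TZVP//B3LYP-D3(BJ)/def2-SVP in the gas phase. What is the shift against the geometry's own level? Going from B3LYP-D3(BJ)/def2-SVP to M06-2X/def2-TZVP//B3LYP-D3(BJ)/def2-SVP, in electronic energy in the gas phase, raises the barrier, counted from the separated molecules, by 7.6 kcal/mol. And the whole step? Here the answer is a reaction energy in electronic energy between the separate, relaxed molecules of the two sides at M06-2X/def2-TZVP//B3LYP-D3(BJ)/def2-SVP in the gas phase that comes to -46.1 kcal/mol.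

One further level remains to be asked the same questions, PBE0-D3(BJ)/def2-TZVP. Its single point shows a barrier of 13.6 kcal/mol in electronic energy above the separated molecules at PBE0-D3(BJ)/def2-TZVP//B3LYP-D3(BJ)/def2-SVP in the gas phase. What is the shift this time? Going from B3LYP-D3(BJ)/def2-SVP to PBE0-D3(BJ)/def2-TZVP//B3LYP-D3(BJ)/def2-SVP, in electronic energy in the gas phase, raises the barrier, counted from the separated molecules, by 3.3 kcal/mol. For the whole step, the last figure is a reaction energy in electronic energy between the separate, relaxed molecules of the two sides at PBE0-D3(BJ)/def2-TZVP//B3LYP-D3(BJ)/def2-SVP in the gas phase that comes to -50.3 kcal/mol.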